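I read a scheme like this from the drawing outward. Take the compound as drawn, at the reactant end of the path, with every bond still in place: `C[C@H:1]1[S:5][CH:6]=[C:7]1Oc1ccccc1`. It is a small ring of four atoms: C1, S5, C6 and C7. C1 is a stereocentre carrying a methyl group and a hydrogen, and inside the ring it is bonded to S5 and to C7. S5 is the one heteroatom in the ring, bonded to C1 and to C6. C6 carries one hydrogen. C7 carries the phenoxy group through its oxygen, and C6 and C7 share the one double bond of the ring. The whole change is written out as `C[C@H:1]1[S:5][CH:6]=[C:7]1Oc1ccccc1>>C/[CH:1]=[C:7](\Oc1ccccc1)[CH:6]=[S:5]`.

As drawn, from left to right, this step is a four-electron ring opening of a 2H-thiete.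

Now I count what has to happen on the page. One bond goes: S5-C1 breaks, and the ring is open. In the drawing of `C/[CH:1]=[C:7](/[CH:6]=[S:5])Oc1ccccc1`, S5-C6 rises to a double bond, C7-C1 rises to a double bond, and C6-C7 drops to a single bond. C1 ends as an alkene carbon, and C6 ends as the carbon of a thioaldehyde. The methyl group stays on C1 and the phenoxy group stays on C7, so neither substituent leaves its carbon. No atom is gained or lost, and the two structures are isomers. The drawing gives me the bonds and leaves the numbers open.

The setting, unless another is named: electronic energy, B3LYP-D3(BJ)/def2-SVP, the gas phase, with a barrier measured from the minimum at the reactant end of the path. The bond orders are of Wiberg's kind, in the IAO basis. Along the path the bonds change in one stage.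

The bond to watch on the path is S5-C1. Once 25% of the stretch of the path in which the bonds change lies behind, the electronic energy at B3LYP-D3(BJ)/def2-SVP in the gas phase has come to 16.5 kcal/mol above the minimum at the reactant end of the path; S5-C1 measures 2.23 Å (bond order 0.83).

Where does the transition state lie? 50% of the stretch of the path in which the bonds change lies before the transition state.

What does it cost to get there? The climb comes out as a 21.3 kcal/mol barrier above the minimum at the reactant end of the path, in electronic energy at B3LYP-D3(BJ)/def2-SVP in the gas phase. Beside it stands a 27.7 kcal/mol barrier above the minimum at the reactant end of the path, in electronic energy at ωB97M-V/def2-TZVP//B3LYP-D3(BJ)/def2-SVP in the gas phase.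

How far has the bond change come at that saddle point? Judged by how far the bond change has come at the transition state, 46% (under 40% early, over 60% late), the transition state is central; the per cent of the stretch says where it lies on the way, which is another measure.

And where does S5-C1 reach the midpoint of its own change? S5-C1 reaches half of its change at 53% of the stretch of the path in which the bonds change.

Back to S5-C1, the bond between the ring sulfur and the carbon with the methyl group. Once 76% of the stretch of the path in which the bonds change lies behind, the electronic energy at B3LYP-D3(BJ)/def2-SVP in the gas phase has come to 16.1 kcal/mol above the minimum at the reactant end of the path; S5-C1 measures 2.68 Å (bond order 0.26).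

From the point at 76% of that stretch the energy has 25.1 kcal/mol yet to fall to the minimum at the product end of the path. The calculation gives a reaction energy of -9.0 kcal/mol between the minima at the two ends of the path, in electronic energy at B3LYP-D3(BJ)/def2-SVP in the gas phase.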